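`CC(C)[O:9][C:1]1(CC(F)F)[N:6]=[N:5]1`

How far have the two ring bonds to C1 gone by the time this molecule reaches the top of its path? Here is the step as drawn: `CC(C)[O:9][C:1]1(CC(F)F)[N:6]=[N:5]1>>CC(C)[O:9][C:1]CC(F)F.[N:6]#[N:5]`.

The step drawn here, read from left to right, is a loss of dinitrogen from a diazirine to a carbene.

Start with what you can read off the drawing. The reactant holds a three-membered ring of one carbon and two nitrogens, with a double bond between the nitrogens. C1 carries O9 of the isopropoxy group and a difluoroethyl chain. On the right, C1 holds only O9 and that chain, and N6 and N5 leave as dinitrogen with a triple bond. Two bonds have to break: C1-N6 and C1-N5. What do you ask next? Do these two bonds stretch by the same amount, and what happens meanwhile to the bonds around them?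

The ring as optimised has a C1-N6 distance of 1.46 Å at the reactant end of the path and a C1-N5 distance of 1.46 Å. Do those two distances stay equal? The calculation has lengths of 2.01 Å for C1-N6 and 1.72 Å for C1-N5 at the transition state.

To put a figure on each bond, note that bond orders are Wiberg bond orders in the IAO basis and charges are IAO charges, at B3LYP-D3(BJ)/def2-SVP. The two bonds stand with C1-N6 with a bond order of 0.52 at the transition state and C1-N5 with a bond order of 0.67. How far has each come? C1-N6 has made 44% of its change in bond order, and C1-N5 has made 29% of its change in bond order. Across the pair, the two breaking bonds have made 37% of their change in bond order on average.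

Now look at the neighbours, the link between the nitrogens and the link from C1 to oxygen. The optimised structure has N6-N5 with a bond order of 2.33 and O9-C1 with a bond order of 1.29. And what about the carbon itself? You find 0.33 e on C1 at the reactant end of the path and 0.15 e on C1 at the transition state.

So where between reactant and product are you? This is an early transition state, and the path runs in one stage.

That leaves the energy. Keep in mind that what follows is electronic energy at ωB97X-D/def2-TZVP on geometries from B3LYP-D3(BJ)/def2-SVP in the gas phase, with each barrier counted from the minimum at the reactant end of the path, wherever nothing else is named. How high is the climb? The calculation gives a 29.7 kcal/mol barrier above the minimum at the reactant end of the path, in electronic energy at ωB97X-D/def2-TZVP//B3LYP-D3(BJ)/def2-SVP in the gas phase. And where does the step end? It ends with a reaction energy of -2.4 kcal/mol between the minima at the two ends of the path, in electronic energy at ωB97X-D/def2-TZVP//B3LYP-D3(BJ)/def2-SVP in the gas phase.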